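`C[C:1](=[C:3]=N)/[N:2]=[CH:4]\C`

Which bonds have to be made and broken among C1, N2, C3 and C4 when you read `C[C:1](=[C:3]=N)/[N:2]=[CH:4]\C>>[H]/N=[C:3]1/[C:1](C)=[N:2][CH:4]1C` from left to right? A carbon-carbon bond forms, a carbon-nitrogen single bond becomes a double bond, a carbon-carbon double bond becomes a single bond and a carbon-nitrogen double bond becomes a single bond: this pattern the step shares with the other members of its class, steps that start from one molecule, all from a public data set, all recomputed alike. The class takes in which changing bonds share an atom and leaves out all else in a structure; in size the members go up to 10 non-hydrogen atoms.

Go along the reactant with me. C4 carries a methyl group and one hydrogen, and it is doubly bonded to N2. N2 has a single bond to C1. C1 carries the other methyl group and is doubly bonded to C3, and C3 has a further double bond, to a terminal nitrogen with one hydrogen on it. What you have is one open chain with two cumulated double bonds at C3. What has to happen at the ends of the stretch from C4 through N2 and C1 to C3? Those ends have to meet: C4-C3 forms. Does anything come apart altogether? No, no bond breaks outright. C1-C3 drops to a single bond, C1-N2 rises to a double bond, and C4-N2 drops to a single bond. At the saddle point the reacting atoms form a ring of four atoms. And what is new in the product, `[H]/N=[C:3]1/[C:1](C)=[N:2][CH:4]1C`? You now see a four-membered ring of C1, N2, C4 and C3. C4 bears its methyl group and its hydrogen, C1 bears its methyl group and a double bond to N2, and C3 bears a double bond to the nitrogen outside the ring.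

On geometries from B3LYP-D3(BJ)/def2-SVP throughout: electronic energies in the gas phase, with barriers from the minimum at the reactant end of the path. This step's barrier is 31.9 kcal/mol at B3LYP/def2-SVP and 31.8 kcal/mol at B3LYP-D3(BJ)/def2-SVP: it moves by -0.1 kcal/mol. That move has a median of -0.3 kcal/mol in its class (289 steps computed alike) and runs from -0.8 kcal/mol to +0.1 kcal/mol in eight of ten: this step lies inside that span. A small median move, -0.3 kcal/mol: the allowance is what to mind; for a next step of this class computed alike, add the class's median to its barrier at B3LYP/def2-SVP and allow 0.5 kcal/mol either way for the barrier at B3LYP-D3(BJ)/def2-SVP: the sum lay that near in eight of ten or more of the steps counted. This step's own barriers, 31.9 kcal/mol at B3LYP/def2-SVP and 31.8 kcal/mol at B3LYP-D3(BJ)/def2-SVP, differ by 0.1 kcal/mol; adding the median gives 31.6 kcal/mol and leaves 0.2 kcal/mol: within the allowance; for this one step adding the median widens the miss. The 289 steps counted include this step.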